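In `CC(=O)/[CH:2]=[N+:1](/C)[O-:3]` the carbon C2 carries an acetyl group and one hydrogen, the nitrogen N1 carries a methyl group and a formal positive charge, and the oxygen O3 carries the formal negative charge. In `O=C(C(F)(F)F)[CH:5]=[CH2:8]` the carbon C5 is bonded to a carbonyl group that bears a trifluoromethyl group, while C8 is an unsubstituted methylene end. The product `CC(=O)[C@@H:2]1[N:1](C)[O:3][CH2:8][C@@H:5]1C(=O)C(F)(F)F` joins the two molecules through two new bonds: C2-C5 forms and O3-C8 forms. The drawn structures also show that C2-N1 drops to a single bond and that C5-C8 drops to a single bond. The two carbonyl-bearing carbons thus become neighbours in the product, and the oxygen ends up bonded to the methylene carbon. At the saddle point the reacting atoms form a ring of five atoms, in the exo arrangement. The saddle point and the minima on both sides were optimised at B3LYP-D3(BJ)/def2-SVP in the gas phase; every other level is a single point on those structures. How high is the barrier at the level of the optimisation, and what does each other level give for it? On the convention, what follows is electronic energy at B3LYP-D3(BJ)/def2-SVP in the gas phase wherever nothing else is named, with each barrier counted from the separated molecules. For the approach of the two molecules the calculation finds a barrier of 1.9 kcal/mol in electronic energy above the separated molecules at B3LYP-D3(BJ)/def2-SVP in the gas phase. The ring closure comes with a -28.1 kcal/mol reaction energy in electronic energy between the separate, relaxed molecules of the two sides at B3LYP-D3(BJ)/def2-SVP in the gas phase. The levels that share the name of the optimisation's method come next, then the two of the other name. With the other basis set, the single points yield a barrier of 1.9 kcal/mol in electronic energy above the separated molecules at B3LYP-D3(BJ)/6-31G(d)//B3LYP-D3(BJ)/def2-SVP in the gas phase. As for the shift, set against B3LYP-D3(BJ)/def2-SVP, B3LYP-D3(BJ)/6-31G(d)//B3LYP-D3(BJ)/def2-SVP moves the barrier, counted from the separated molecules, by 0.0 kcal/mol, which counts as about the same, both in electronic energy in the gas phase. Next stands a barrier of 12.0 kcal/mol in electronic energy above the separated molecules at B3LYP/6-31G(d)//B3LYP-D3(BJ)/def2-SVP in the gas phase. Here, set against B3LYP-D3(BJ)/def2-SVP, B3LYP/6-31G(d)//B3LYP-D3(BJ)/def2-SVP raises the barrier, counted from the separated molecules, by 10.1 kcal/mol, both in electronic energy in the gas phase. The reaction energy of this level is computed as a -19.6 kcal/mol reaction energy in electronic energy between the separate, relaxed molecules of the two sides at B3LYP/6-31G(d)//B3LYP-D3(BJ)/def2-SVP in the gas phase. Turning to the remaining pair, the same structures have a barrier of 2.0 kcal/mol in electronic energy above the separated molecules at M06-2X/6-31G(d)//B3LYP-D3(BJ)/def2-SVP in the gas phase. In this case, set against B3LYP-D3(BJ)/def2-SVP, M06-2X/6-31G(d)//B3LYP-D3(BJ)/def2-SVP moves the barrier, counted from the separated molecules, by 0.1 kcal/mol, which counts as about the same, both in electronic energy in the gas phase. The final level gives a barrier of 6.6 kcal/mol in electronic energy above the separated molecules at M06-2X/def2-TZVP//B3LYP-D3(BJ)/def2-SVP in the gas phase. For this last entry, set against B3LYP-D3(BJ)/def2-SVP, M06-2X/def2-TZVP//B3LYP-D3(BJ)/def2-SVP raises the barrier, counted from the separated molecules, by 4.6 kcal/mol, both in electronic energy in the gas phase.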